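`Oc1ccc([C:1]#[C:9][CH2:7][O:2][CH:3]=[CH2:4])cc1`

At the saddle point the reacting atoms form a ring of six, C1, C9, C7, O2, C3 and C4, and their labels can be followed through the reaction as drawn: `Oc1ccc([C:1]#[C:9][CH2:7][O:2][CH:3]=[CH2:4])cc1>>Oc1ccc([C:1]([CH2:4][CH:3]=[O:2])=[C:9]=[CH2:7])cc1`. As drawn, from left to right, this step is a propargyl Claisen-type [3,3]-sigmatropic rearrangement to an allene.

The reactant, `[CH2:4]=[CH:3][O:2][CH2:7][C:9]#[C:1]c1ccc(O)cc1`, is a phenol with one side chain. The benzene ring carries its hydroxy group and, para to it, the carbon C1. C1 is an alkyne carbon: it bears the benzene ring and is joined by a triple bond to C9. C9 carries no hydrogen, and its other neighbour is C7, a methylene carbon. C7 bears two hydrogens and the ether oxygen O2. O2 links C7 to a vinyl group, in which C3 bears one hydrogen and is joined by a double bond to C4, a methylene end with two hydrogens. The chain of reacting atoms has C1 and C4 as its two ends. The hydroxy group and the benzene ring stand outside these six atoms, and none of their bonds changes.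

One bond forms and one breaks. The new bond is C4-C1, between the vinyl end and the alkyne carbon that bears the benzene ring. O2-C7 breaks, which parts the ether oxygen from the methylene carbon. C3-O2 rises to a double bond and C4-C3 drops to a single bond, and the vinyl group is now an aldehyde arm, with C3 bearing O2, its hydrogen and C4. C7-C9 rises to a double bond, and C9-C1 goes from a triple to a double bond. In the product, `[CH2:7]=[C:9]=[C:1]([CH2:4][CH:3]=[O:2])c1ccc(O)cc1`, C9 stands between two double bonds as the centre of the allene, with C7 as its methylene end, and C1 bears the benzene ring and the aldehyde arm.

In this class one molecule passes through the saddle point; level, geometries and harmonic frequencies: B3LYP-D3(BJ)/def2-SVP; an ideal gas, 298.15 K, 1 atm; barriers count from the reactant at its lowest located minimum.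

Added here are the changes in zero-point energy and thermal enthalpy and the entropy term, which is minus the temperature times the change in entropy.

In electronic energy 29.4 kcal/mol, in free energy 28.6 kcal/mol: this reaction's correction comes to -0.8 kcal/mol.

Four in five of 177 counted reactions of the class show a correction from -1.4 kcal/mol to +0.5 kcal/mol, median -0.6 kcal/mol; here it lies inside that range.

Taking 0.6 kcal/mol off the electronic barrier of each of these reactions gave the one in free energy to within 1.1 kcal/mol in at least four cases in five: the margin to keep.

Here: 29.4 kcal/mol less 0.6 kcal/mol leaves 28.8 kcal/mol, against 28.6 kcal/mol computed: 0.2 kcal/mol apart, inside the margin.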